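`COC[N:3]=[N+:8]=[N-:5].CC/[CH:1]=[CH:4]/C>>CC[C@H:1]1[N:3](COC)[N:8]=[N:5][C@@H:4]1C`

`C=C[N:3]=[N+:8]=[N-:5].CC/[CH:1]=[CH:4]/C>>C=C[N:3]1[N:8]=[N:5][C@@H:4](C)[C@@H:1]1CC`

One class holds both reactions shown: taken from left to right as drawn, either one is a 1,3-dipolar cycloaddition of an azide to an alkene.

The two reactions differ in one group, the substituent on N3: the methoxymethyl member carries a methoxymethyl group there, the vinyl member a vinyl group. On the left-hand side of each reaction stand two molecules: an organic azide, with the chain N3, N8, N5 and formal charges on N8 and N5, and an alkene, whose double bond joins C1, bearing the ethyl group, to C4, bearing the methyl group. On the right-hand side stands one molecule, with a five-membered ring of N3, N8, N5, C4 and C1. In both members the right-hand side has two bonds that the left-hand side lacks: N3-C1 and N5-C4. No bond is gone outright: C1-C4 drops to a single bond, and so does N3-N8. The formal charges of the azide are absent from the ring. The changed group sits directly on N3, an atom whose bonds change: on the left-hand side at the end of the azide chain, on the right-hand side on a ring nitrogen that also holds the new bond to C1. The methoxymethyl group is attached to N3 through its methylene carbon, which carries the oxygen; the vinyl group is attached through one of its two alkene carbons.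

Reaction energies are ranked with their signs, the more negative being the lower, and not ranked at 1.0 kcal/mol or less apart; a reaction energy is, for both members, the difference between the separate, relaxed molecules of the two sides, left-hand side subtracted from right-hand side; reactants and products keep the structures optimised at B3LYP-D3(BJ)/def2-SVP, at whichever level their energy is computed; the four reaction energies are electronic energies, computed for the gas phase.

At B3LYP-D3(BJ)/def2-SVP, -31.7 kcal/mol is computed as the reaction energy of the methoxymethyl member, -32.0 kcal/mol as that of the vinyl member, 0.3 kcal/mol from each other: no lower member is named.

Taken at B3LYP-D3(BJ)/def2-TZVP, the reaction energy is -24.5 kcal/mol in the methoxymethyl member's case and -25.8 kcal/mol in the vinyl member's, so that the vinyl member lies 1.3 kcal/mol lower.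

The difference, the vinyl member's reaction energy less the methoxymethyl member's, is itself a reaction energy: that of a formal exchange, the vinyl member's reaction run forwards and the methoxymethyl member's run backwards.

On going from B3LYP-D3(BJ)/def2-SVP to B3LYP-D3(BJ)/def2-TZVP the reaction energy of the methoxymethyl member shifts by +7.2 kcal/mol, the one of the vinyl member by +6.2 kcal/mol; with its sign, the difference is -0.3 kcal/mol before and -1.3 kcal/mol after the change, 1.0 kcal/mol apart.

From 758 reactions of this class 837 pairs were formed and counted: the median sizes are 6.8 kcal/mol for the shift of a reaction energy and 0.5 kcal/mol for the change of a difference; in eight pairs out of ten the change stays at 1.0 kcal/mol or less; a lower member can be named at B3LYP-D3(BJ)/def2-SVP in 574 pairs: at B3LYP-D3(BJ)/def2-TZVP the same member is lower in 490, the other in 1, and the call is too close in 83; this pair is one of the pairs counted for the class.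

Looking ahead to the next pair of this class, take the difference as it stands at B3LYP-D3(BJ)/def2-SVP and use that value at B3LYP-D3(BJ)/def2-TZVP: eight pairs out of ten stay within 1.0 kcal/mol; the lower member stays the lower in 490 of 574 pairs that can be ranked; single reaction energies are shifted at least twice as much, 6.8 kcal/mol against 0.5 kcal/mol in the median; whether either level is right in itself, these counts do not say.

This pair's own difference changes by 1.0 kcal/mol between the two settings, within the rule's 1.0 kcal/mol; at B3LYP-D3(BJ)/def2-SVP no lower member can be named, while at B3LYP-D3(BJ)/def2-TZVP the vinyl member lies lower.

How often such an estimate holds was counted on some computed cases of the class; for further cases it may hold less often.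

With the geometries unchanged, a better level, ωB97M-V/def2-TZVP, gives reaction energies of -34.5 kcal/mol for the methoxymethyl member and -35.0 kcal/mol for the vinyl member.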